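How high is the barrier for `O=[N+]([O-])c1ccc([N:3]=[N+:8]=[N-:4])cc1.CO[C:2]#[CH:7]>>CO[c:2]1[n:4][n:8][n:3](-c2ccc([N+](=O)[O-])cc2)[cH:7]1`, and how much does that number depend on the level of theory?

Let us begin with the bonds. N3-C7 forms and N4-C2 forms, so two new bonds have to be made, and as drawn no bond has to break. Look at where each one goes. N3 is the azide nitrogen that carries the nitrophenyl ring, and it joins C7, the alkyne carbon that carries the hydrogen. N4 is the terminal azide nitrogen, with the negative formal charge, and it joins C2, the alkyne carbon that carries the methoxy group. N8, the middle nitrogen with the positive formal charge, makes no new bond. C7-C2 is drawn as a triple bond on the left and stands in the new ring on the right. N3, N8, N4, C2 and C7 make up that ring of five atoms in the product, with the nitrophenyl ring on N3 and the methoxy group on C2.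

The step drawn here, read from left to right, is a 1,3-dipolar cycloaddition of an azide to an alkyne.

Now to your question about the number. The saddle point and the minima on both sides were optimised at B3LYP-D3(BJ)/def2-SVP, and that is the geometry's own level. Every other level here is a single point on those geometries: the atoms stay where the optimisation left them, and the energy alone is worked out anew. That leaves two open questions. What barrier does each level give? And how far does each of them stand from the barrier at the geometry's own level?

Here the level is B3LYP-D3(BJ)/def2-SVP in the gas phase, energies are told in electronic energy and a barrier is measured from the complex of the two partners, save where something else is named. The geometry's own level is the place to begin, and there the step has a barrier of 19.9 kcal/mol in electronic energy above the complex of the two partners at B3LYP-D3(BJ)/def2-SVP in the gas phase. The first single point gives the step a barrier of 22.4 kcal/mol in electronic energy above the complex of the two partners at B3LYP-D3(BJ)/def2-TZVP//B3LYP-D3(BJ)/def2-SVP in the gas phase. A third level assigns it a barrier of 24.4 kcal/mol in electronic energy above the complex of the two partners at ωB97X-D/def2-SVP//B3LYP-D3(BJ)/def2-SVP in the gas phase. The fourth level assigns it a barrier of 25.5 kcal/mol in electronic energy above the complex of the two partners at ωB97M-V/def2-TZVP//B3LYP-D3(BJ)/def2-SVP in the gas phase.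

Now the two ends of the path, taken in the same order of levels. The geometry's own level assigns the step a reaction energy of -73.6 kcal/mol in electronic energy between the minima at the two ends of the path at B3LYP-D3(BJ)/def2-SVP in the gas phase. Next comes a reaction energy of -67.3 kcal/mol in electronic energy between the minima at the two ends of the path at B3LYP-D3(BJ)/def2-TZVP//B3LYP-D3(BJ)/def2-SVP in the gas phase. Then the calculation has a reaction energy of -80.6 kcal/mol in electronic energy between the minima at the two ends of the path at ωB97X-D/def2-SVP//B3LYP-D3(BJ)/def2-SVP in the gas phase. The last entry is a reaction energy of -75.5 kcal/mol in electronic energy between the minima at the two ends of the path at ωB97M-V/def2-TZVP//B3LYP-D3(BJ)/def2-SVP in the gas phase.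

That brings us back to your second point, the shifts in the barrier, level by level. Set against B3LYP-D3(BJ)/def2-SVP, B3LYP-D3(BJ)/def2-TZVP//B3LYP-D3(BJ)/def2-SVP raises the barrier, counted from the complex of the two partners, by 2.5 kcal/mol; both barriers are in electronic energy in the gas phase. Next, set against B3LYP-D3(BJ)/def2-SVP, ωB97X-D/def2-SVP//B3LYP-D3(BJ)/def2-SVP raises the barrier, counted from the complex of the two partners, by 4.5 kcal/mol; both barriers are in electronic energy in the gas phase. And for the last of the three, set against B3LYP-D3(BJ)/def2-SVP, ωB97M-V/def2-TZVP//B3LYP-D3(BJ)/def2-SVP raises the barrier, counted from the complex of the two partners, by 5.6 kcal/mol; both barriers are in electronic energy in the gas phase.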